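In `C1CC1[C:9]#[N+:1][CH2-:2]` a cyclopropyl group sits on C9, and C2 at the other end of the ylide carries two hydrogens and nothing else. In `CCN(C)[C:6]#[N:7]` the cyano carbon C6 bears an amine nitrogen with an ethyl and a methyl group, while N7 stands at the end of the chain with no substituent. The two molecules combine as `C1CC1[C:9]#[N+:1][CH2-:2].CCN(C)[C:6]#[N:7]>>CCN(C)[C:6]1=[N:7][CH2:2][N:1]=[C:9]1C1CC1`. C9 and C2 are the two ends of the ylide, joined through N1, and C6 and N7 are the two atoms of the cyano group. Two bonds form, C9-C6 and C2-N7. C6-N7 and C9-N1 are each drawn triple on the left and double on the right. The product holds a five-membered ring, and the cyclopropyl group and the amine nitrogen stand on neighbouring ring carbons. The step drawn here, read from left to right, is a 1,3-dipolar cycloaddition of a nitrile ylide to a cyano group.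

The saddle point and the minima on both sides were optimised at B3LYP-D3(BJ)/def2-SVP, and every other level here is a single point on those geometries. How far does the barrier differ at each of three further levels? How high is it at each of them, and what reaction energy does each give? Unless something else is named, an energy here is an electronic energy at B3LYP-D3(BJ)/def2-SVP in the gas phase and a barrier is counted from the separated molecules.

The shifts come one change at a time. With the basis set exchanged, from B3LYP-D3(BJ)/def2-SVP to B3LYP-D3(BJ)/6-31G(d)//B3LYP-D3(BJ)/def2-SVP the barrier, counted from the separated molecules, falls by 1.8 kcal/mol; both barriers are in electronic energy in the gas phase. With the functional exchanged on the same basis set, from B3LYP-D3(BJ)/def2-SVP to PBE0-D3(BJ)/def2-SVP//B3LYP-D3(BJ)/def2-SVP the barrier, counted from the separated molecules, moves by 0.7 kcal/mol: the two values count as about the same; both barriers are in electronic energy in the gas phase. With functional and basis set both exchanged, from B3LYP-D3(BJ)/def2-SVP to M06-2X/def2-TZVP//B3LYP-D3(BJ)/def2-SVP the barrier, counted from the separated molecules, rises by 3.1 kcal/mol; both barriers are in electronic energy in the gas phase.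

Now the barriers themselves, in the same order. The calculation starts from a barrier of 6.3 kcal/mol at B3LYP-D3(BJ)/def2-SVP in the gas phase, in electronic energy, above the separated molecules. The first single point yields a barrier of 4.5 kcal/mol at B3LYP-D3(BJ)/6-31G(d)//B3LYP-D3(BJ)/def2-SVP in the gas phase, in electronic energy, above the separated molecules. Next comes a barrier of 5.6 kcal/mol at PBE0-D3(BJ)/def2-SVP//B3LYP-D3(BJ)/def2-SVP in the gas phase, in electronic energy, above the separated molecules. The third single point yields a barrier of 9.4 kcal/mol at M06-2X/def2-TZVP//B3LYP-D3(BJ)/def2-SVP in the gas phase, in electronic energy, above the separated molecules.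

What, then, lies between the two sides of the drawn reaction? The optimised structures give a reaction energy of -67.2 kcal/mol at B3LYP-D3(BJ)/def2-SVP in the gas phase, in electronic energy, between the separate, relaxed molecules of the two sides. The first single point yields a reaction energy of -69.6 kcal/mol at B3LYP-D3(BJ)/6-31G(d)//B3LYP-D3(BJ)/def2-SVP in the gas phase, in electronic energy, between the separate, relaxed molecules of the two sides. Next comes a reaction energy of -77.4 kcal/mol at PBE0-D3(BJ)/def2-SVP//B3LYP-D3(BJ)/def2-SVP in the gas phase, in electronic energy, between the separate, relaxed molecules of the two sides. The third single point yields a reaction energy of -66.4 kcal/mol at M06-2X/def2-TZVP//B3LYP-D3(BJ)/def2-SVP in the gas phase, in electronic energy, between the separate, relaxed molecules of the two sides.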